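`CS[C:1]1=[CH:9][C@@H:2]2[C:6](=O)[O:3][C@H:11]1[CH:7]=[C:5]2C(F)(F)F`

In the bicycle on the left, the methylthio group stands on C1 and the trifluoromethyl group on C5, and each of these carbons is bonded directly to a bridgehead carbon: C1 to C11, and C5 to C2. The step as drawn is `CS[C:1]1=[CH:9][C@@H:2]2[C:6](=O)[O:3][C@H:11]1[CH:7]=[C:5]2C(F)(F)F>>O=[C:6]=[O:3].CS[c:1]1[cH:11][cH:7][c:5](C(F)(F)F)[cH:2][cH:9]1`.

As drawn, from left to right, this step is a retro-Diels-Alder loss of carbon dioxide from the bicyclic adduct of a 2-pyrone and an alkyne.

The reactant, `CS[C:1]1=[CH:9][C@@H:2]2[C:6](=O)[O:3][C@H:11]1[CH:7]=[C:5]2C(F)(F)F`, has C2 and C11 as its bridgeheads, each bearing one hydrogen. Three bridges of two atoms join them: C9 and C1, linked by a double bond; C5 and C7, also linked by a double bond; and the lactone bridge of C6 and O3, in which C6 also carries the carbonyl oxygen. The product side has two separate molecules. One is carbon dioxide, `O=[C:6]=[O:3]`, made up of C6, O3 and the carbonyl oxygen. The other is the aryl sulfide `CS[c:1]1[cH:11][cH:7][c:5](C(F)(F)F)[cH:2][cH:9]1`, a benzene ring with the methylthio and trifluoromethyl groups para to each other. Two bonds break: C2-C6, between one bridgehead and the carbonyl carbon, and C11-O3, between the other bridgehead and the ring oxygen. No bond forms between atoms that are unbonded in the reactant. O3-C6 rises to a double bond. With C6 and O3 gone from the bicycle, the six carbons left make up one ring. C2-C5, C2-C9, C7-C11 and C11-C1 gain double-bond character as bonds of that benzene ring. C5-C7 and C9-C1, drawn double in the reactant, are bonds of the same ring in the aryl sulfide.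

A single level serves throughout, B3LYP-D3(BJ)/def2-SVP in the gas phase, for geometries and harmonic frequencies too; the class is one in which one molecule becomes two; for both reaction energies the reactant side's energy is taken off the product side's: a difference between the separate, relaxed molecules of the two sides; 298.15 K, every species an ideal gas at 1 atm. This step has an electronic reaction energy of -46.1 kcal/mol; in free energy it stands at -60.3 kcal/mol: a correction of -14.2 kcal/mol. One molecule ends as two, so vibration has turned into free motion: the entropy term alone comes to -13.0 kcal/mol; the remaining -1.2 kcal/mol of the correction comes from zero-point energy and thermal enthalpy. Across all classes, over 8,144 computed steps in which one molecule becomes two (none larger than 24 non-hydrogen atoms), the corrections centre on a median of -15.1 kcal/mol, with four in five between -17.1 kcal/mol and -13.3 kcal/mol; a step of an unknown class can go by this: take 15.1 kcal/mol off its electronic reaction energy, give or take 2.0 kcal/mol. That margin comes from the steps counted, most of which lose a small molecule, and does not hold for every class: many steps that split a molecule take off about 18 kcal/mol. Narrowed to this class (367 counted steps) the median correction is -13.5 kcal/mol and four in five fall between -14.4 kcal/mol and -12.9 kcal/mol; this step's own correction lies inside that range. The finer rule puts the reaction energy in free energy of a further step of the class at its electronic reaction energy less 13.5 kcal/mol, margin 0.9 kcal/mol (how far that range reaches from its median); a margin here is on the correction alone, not on the reaction energy's own accuracy. The coarser rule, worked on this step, gives -61.2 kcal/mol where the calculation has -60.3 kcal/mol: 0.9 kcal/mol apart, inside the coarser rule's margin of 2.0 kcal/mol. The class's rule on this step: -46.1 kcal/mol less 13.5 kcal/mol gives -59.6 kcal/mol, 0.7 kcal/mol from the computed -60.3 kcal/mol, inside the class's margin of 0.9 kcal/mol; the nearer estimate is the class's.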